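Each reactant, `Fc1cc(F)cc([C@@H:7]2[CH2:1][CH:5]=[N:2]2)c1` for the 3,5-difluorophenyl member and `Fc1ccc([C@@H:7]2[CH2:1][CH:5]=[N:2]2)cc1` for the 4-fluorophenyl member, is a four-membered ring of C7, C1, C5 and N2, with a double bond between C5 and N2 and an aryl group on C7. In the step, C1-C7 breaks, C1-C5 rises to a double bond, N2-C7 rises to a double bond and C5-N2 drops to a single bond, and the ring opens to a chain. Only the aryl group differs. It stands on C7, an atom that loses its bond to C1, and the fluorines sit on the aryl ring, away from the reacting atoms. The 3,5-difluorophenyl member has two fluorines meta to the ring carbon joined to C7; the 4-fluorophenyl member has one, para to that carbon.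

The forecaster reasoned that C7 would carry partial positive character at the transition state. An aryl ring on C7 should stabilise that centre by conjugation, and it should do so better when it is electron-rich. The forecaster argued that a para fluorine would partly offset its inductive withdrawal by lone-pair donation, while two meta fluorines would withdraw inductively alone. The forecaster concluded that the 4-fluorophenyl member would have the lower barrier, and it guessed a figure for the gap.

Unless something else is named, an energy here is an electronic energy at ωB97M-V/def2-TZVP on geometries from B3LYP-D3(BJ)/def2-SVP in the gas phase, and a barrier is counted from the reactant at its lowest located minimum. First the ordering of the two barriers: the blind forecast that the 4-fluorophenyl member would have the lower barrier holds: the barrier in electronic energy above the reactant at its lowest located minimum at ωB97M-V/def2-TZVP//B3LYP-D3(BJ)/def2-SVP in the gas phase for the 3,5-difluorophenyl member, 30.7 kcal/mol, is higher than that for the 4-fluorophenyl member, 29.4 kcal/mol. The blind forecast of 1.1 kcal/mol for the gap by which the 4-fluorophenyl member would lie below the other, both barriers taken in electronic energy above the reactant at its lowest located minimum at ωB97M-V/def2-TZVP//B3LYP-D3(BJ)/def2-SVP in the gas phase, came out 0.2 kcal/mol too small, which counts as a hit. The barrier in electronic energy above the reactant at its lowest located minimum at ωB97M-V/def2-TZVP//B3LYP-D3(BJ)/def2-SVP in the gas phase of the 3,5-difluorophenyl member lies 1.3 kcal/mol above that of the 4-fluorophenyl member.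

Where on the path does each saddle point stand? The bond orders are of Wiberg's kind, in the IAO basis and the charges are IAO charges, at B3LYP-D3(BJ)/def2-SVP. The transition state is central in both members. The two ends of the breaking bond C1-C7 are the atoms to look at next. The two members are about the same in the charge on C1 and the charge on C7, all at the transition state.

The step ends at the open chains `C=C/N=C/c1cc(F)cc(F)c1` and `C=C/N=C/c1ccc(F)cc1`. The reaction energy in electronic energy between the separate, relaxed molecules of the two sides at ωB97M-V/def2-TZVP//B3LYP-D3(BJ)/def2-SVP in the gas phase for the 4-fluorophenyl member, -9.6 kcal/mol, is lower than that for the 3,5-difluorophenyl member, -8.3 kcal/mol. The method that supplied the geometries has its own pair of barriers, and the reader may set them beside the earlier figures. The barrier in electronic energy above the reactant at its lowest located minimum at B3LYP-D3(BJ)/def2-SVP in the gas phase for the 4-fluorophenyl member, 25.5 kcal/mol, is lower than that for the 3,5-difluorophenyl member, 26.6 kcal/mol.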